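Let us start with what the forecaster had on the desk: the structures, the bonds that change, the level of theory, the medium and the question. What was missing? Every number of the calculation. So you are in the same seat, and here is the drawing you get: `COc1ccc([C@H:3]([CH2:2][CH:6]=[CH2:5])[CH:9]=[CH2:7])cc1>>COc1ccc(/[CH:3]=[CH:9]\[CH2:7][CH2:5][CH:6]=[CH2:2])cc1`.

The step drawn here, read from left to right, is a Cope rearrangement.

Read the drawing with me, atom by atom. C3 bears the methoxy-substituted benzene ring and two arms: one arm is C9 double-bonded to C7, and the other is C2, which leads on to C6 double-bonded to C5. What has to happen to reach the right-hand side? C2-C3 breaks and C5-C7 forms. Around these two changes, C5-C6 drops to a single bond and C6-C2 rises to a double bond. On the other arm, C9-C7 drops to a single bond and C3-C9 rises to a double bond. That new double bond stands directly on the benzene ring in the product.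

Now think as the forecaster did. What would you make of the aryl group on C3? The forecaster reasoned that the methoxy group would make this ring a good stabilizer of radical or allylic character at C3. From that, one would expect a loose transition state with two allyl-like halves. Both changing bonds should then be long at the saddle point. The forecaster expected C2-C3 to be the longer of the two, because the aryl group should stabilize what accumulates at C3. And the barrier? The forecaster judged that the boat would still pay a penalty, though a softened one. It reasoned that the aryl group would bring the barrier below that of the unsubstituted boat, and that conjugation would stabilize the product. The forecaster concluded that the transition state would be central along the path. It then guessed one value for the barrier and one for each of the two bonds.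

Now let us open the calculation. The saddle point has a single imaginary frequency of 419i cm-1, and its reacting atoms form a ring of six atoms in the boat shape.

Take the forming bond: the computed path has C5-C7 measuring 1.55 Å at the product end of the path and C5-C7 measuring 2.36 Å at the transition state. The forecast of 2.20 Å for C5-C7 is 0.16 Å shorter than the calculated value.

Turn to the bond that breaks, where the path has C2-C3 measuring 1.54 Å at the reactant end of the path and C2-C3 measuring 2.32 Å at the transition state. The forecast of 2.30 Å for C2-C3 is 0.02 Å shorter than the calculated value and counts as a hit. Set the two side by side at the saddle point: C5-C7 at the transition state, 2.36 Å, is longer than C2-C3, 2.32 Å.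

Lengths are one measure, and bond orders are another. For those you need the convention: the bond orders are of Wiberg's kind, in the IAO basis and the charges are IAO charges, at B3LYP-D3(BJ)/def2-SVP. At the saddle point the optimised structure carries a bond order of 0.31 for C5-C7 at the transition state and a bond order of 0.35 for C2-C3. Around C6 you find a bond order of 1.47 for C6-C2 and a bond order of 1.51 for C5-C6. Around C9 the values are a bond order of 1.39 for C3-C9 and a bond order of 1.54 for C9-C7.

So how far has each bond come? C5-C7 has made 32% of its change in bond order, and C2-C3 has made 64% of its change in bond order. On average the two forming and breaking bonds stand at 48% of their change in bond order. On where the saddle point stands along the path: the blind forecast that the transition state would be central holds: the transition state is central.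

What about the sequence of events? Along the path the bonds change in one stage, with a synchronicity of 0.66 at the transition state. C2-C3 is further along than C5-C7 at the transition state. Now look at the motion over the saddle point itself. C5-C7 makes up 51% of the stretching of the two forming and breaking bonds in the imaginary mode, and C2-C3 makes up 49% of the stretching of the two forming and breaking bonds in the imaginary mode.

That leaves the energies, and you need their convention too: unless something else is named, an energy here is an electronic energy at ωB97M-V/def2-TZVP on geometries from B3LYP-D3(BJ)/def2-SVP in the gas phase and a barrier is counted from the reactant at its lowest located minimum. For the step as a whole, the calculation has a reaction energy of -2.1 kcal/mol at ωB97M-V/def2-TZVP//B3LYP-D3(BJ)/def2-SVP in the gas phase, in electronic energy, between the reactant and the product, each at its lowest located minimum.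

And how high is the climb? Level after level on the same structures (the saddle point and the minima on both sides, from B3LYP-D3(BJ)/def2-SVP), the barrier in electronic energy above the reactant at its lowest located minimum in the gas phase reads 37.7 kcal/mol at B3LYP-D3(BJ)/def2-SVP, 44.6 kcal/mol at M06-2X/6-311+G(d,p), 44.8 kcal/mol at M06-2X/6-31G(d), 47.0 kcal/mol at ωB97X-D/def2-TZVP and 47.4 kcal/mol at ωB97M-V/def2-TZVP. The blind forecast of 38.0 kcal/mol for the barrier in electronic energy above the reactant at its lowest located minimum at ωB97M-V/def2-TZVP//B3LYP-D3(BJ)/def2-SVP in the gas phase lies 9.4 kcal/mol under the calculated value.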